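`C#C[C@@H:2]1C[CH:9]=[CH:8][CH:3]=[CH:4]1`

Bond H2-C9 has to be made and bond H2-C2 has to be broken in `C#C[C@@H:2]1C[CH:9]=[CH:8][CH:3]=[CH:4]1>>C#C[C:2]1=[CH:4][CH:3]=[CH:8][CH2:9]C1`. As drawn, from left to right, this step is a [1,5]-sigmatropic hydrogen shift. What are you looking at on the left? A six-membered carbon ring with a stereocentre at C2. C2 carries four things: H2, the ethynyl group, the ring atom C4, and a ring methylene that bears no label. Go on round the ring from C4 and you meet C3, C8 and C9, each with one hydrogen of its own. C4-C3 is drawn as a double bond, C3-C8 as a single bond, and C8-C9 as a double bond. C9 is bonded to that same unlabelled methylene, which stands between C9 and C2. The ring therefore holds two saturated carbons, C2 and the methylene, and four doubly bonded ones.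

Where does H2 have to end up? Take the chain C2, C4, C3, C8, C9: H2 starts on the one end of it and ends on the other. What happens to the double bonds along that chain? C2-C4 rises to a double bond. C4-C3 drops to a single bond. C3-C8 rises to a double bond. C8-C9 drops to a single bond. What stays as it is? The ethynyl group remains on C2, C4, C3 and C8 each keep their hydrogen, and the ring methylene keeps its two hydrogens and both of its ring bonds.

The product `C#C[C:2]1=[CH:4][CH:3]=[CH:8][CH2:9]C1` has its new double bonds at C2-C4 and C3-C8, the ethynyl group on a doubly bonded ring carbon, C9 as a second ring methylene bearing the former H2, and no stereocentre. Counted from the reactant at its lowest located minimum; in this class one molecule passes through the saddle point; all at B3LYP-D3(BJ)/def2-SVP, geometries and harmonic frequencies too, as an ideal gas at 298.15 K and 1 atm. A Gibbs free energy of activation adds to the electronic barrier the changes in zero-point energy, thermal enthalpy and, times minus the temperature, entropy. 37.8 kcal/mol in electronic energy, 34.9 kcal/mol in free energy: a correction of -2.9 kcal/mol. 610 reactions counted for the class: a median correction of -1.9 kcal/mol, four in five between -2.9 kcal/mol and -1.1 kcal/mol; here it lies at the lower end of that range. A margin of 1.0 kcal/mol around the electronic barrier less 1.9 kcal/mol took in at least four in five of these reactions: keep it for a further reaction. 37.8 kcal/mol less 1.9 kcal/mol leaves 35.9 kcal/mol; computed: 34.9 kcal/mol; the gap, 1.0 kcal/mol, lies inside the margin.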